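`c1coc(-[c:5]2nc[cH:2][n:9][n:6]2)c1.Fc1cccc([C:4]#[CH:1])c1`

Start with the six-membered ring of the left-hand molecule, with three nitrogens in it. C5 carries the furan ring and has N6 as a neighbour, while C2 carries a hydrogen and has N9 as a neighbour. N6 and N9 are bonded to each other. On the alkyne, C4 carries the fluorophenyl ring and C1 carries a hydrogen. Here is the reaction as drawn: `c1coc(-[c:5]2nc[cH:2][n:9][n:6]2)c1.Fc1cccc([C:4]#[CH:1])c1>>Fc1cccc(-[c:4]2[cH:2]cn[c:5](-c3ccco3)[cH:1]2)c1.[N:9]#[N:6]`. Which bonds must change? C5-C1 and C2-C4 form, C5-N6 and N9-C2 break, and N6 and N9 leave as dinitrogen. In the product pyridine, C1 stands between C4 and C5, the two carbons that bear the rings.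

The step drawn here, read from left to right, is a Diels-Alder reaction of a triazine or pyridazine with an alkyne in which dinitrogen leaves in the same kinetic step. From the saddle point the path followed at this level leads down to the aromatic ring and dinitrogen and passes the bicyclic adduct's geometry without stopping at a minimum.

So how high is the barrier, and what do you mean when you quote one? Each number below belongs to the same saddle point. For this lecture, take the setting, unless another is named: electronic energy, ωB97M-V/def2-TZVP//B3LYP-D3(BJ)/def2-SVP, the gas phase, with a barrier measured from the separated molecules. In that setting, the calculation gives a 24.4 kcal/mol barrier at ωB97M-V/def2-TZVP//B3LYP-D3(BJ)/def2-SVP in the gas phase, in electronic energy, above the separated molecules.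

What comes with the vibrations? Next in line stands a 24.8 kcal/mol barrier at ωB97M-V/def2-TZVP//B3LYP-D3(BJ)/def2-SVP in the gas phase, in electronic energy with zero-point energy, above the separated molecules. Enthalpy brings a 24.4 kcal/mol barrier at ωB97M-V/def2-TZVP//B3LYP-D3(BJ)/def2-SVP in the gas phase, in enthalpy, above the separated molecules.

The free energy of activation is the difference in Gibbs energy between the saddle point and the separated molecules at a given temperature and standard state. Here you meet a 37.7 kcal/mol barrier at ωB97M-V/def2-TZVP//B3LYP-D3(BJ)/def2-SVP in the gas phase, in free energy (harmonic, 1 atm), above the separated molecules. And the low modes? Their treatment brings a 39.2 kcal/mol barrier at ωB97M-V/def2-TZVP//B3LYP-D3(BJ)/def2-SVP in the gas phase, in free energy (low modes after Grimme, 1 atm), above the separated molecules. What about the standard state? The harmonic treatment now stands at a 35.8 kcal/mol barrier at ωB97M-V/def2-TZVP//B3LYP-D3(BJ)/def2-SVP in the gas phase, in free energy (harmonic, 1 M), above the separated molecules. With both choices made, you arrive at a 37.3 kcal/mol barrier at ωB97M-V/def2-TZVP//B3LYP-D3(BJ)/def2-SVP in the gas phase, in free energy (low modes after Grimme, 1 M), above the separated molecules. The same move, seen on the level of the geometries, reads as a shift: going from electronic energy to free energy (low modes after Grimme, 1 M) at B3LYP-D3(BJ)/def2-SVP in the gas phase raises the barrier, counted from the separated molecules, by 12.9 kcal/mol.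

Now keep the geometries and change the method. What does each method give? The barrier in electronic energy above the separated molecules in the gas phase, always with the saddle point and the minima on both sides as optimised at B3LYP-D3(BJ)/def2-SVP, comes to 22.4 kcal/mol at B3LYP-D3(BJ)/def2-SVP, 30.8 kcal/mol at B3LYP/6-31G(d), 22.6 kcal/mol at M06-2X/6-31G(d), 20.9 kcal/mol at PBE0-D3(BJ)/def2-TZVP and 24.4 kcal/mol at ωB97M-V/def2-TZVP. Take the pairs in turn. In the first pair, set against B3LYP-D3(BJ)/def2-SVP, B3LYP/6-31G(d)//B3LYP-D3(BJ)/def2-SVP raises the barrier, counted from the separated molecules, by 8.4 kcal/mol; both barriers are in electronic energy in the gas phase. In the second, set against B3LYP-D3(BJ)/def2-SVP, M06-2X/6-31G(d)//B3LYP-D3(BJ)/def2-SVP moves the barrier, counted from the separated molecules, by 0.2 kcal/mol: the two values count as about the same; both barriers are in electronic energy in the gas phase. In the third, set against B3LYP-D3(BJ)/def2-SVP, PBE0-D3(BJ)/def2-TZVP//B3LYP-D3(BJ)/def2-SVP lowers the barrier, counted from the separated molecules, by 1.5 kcal/mol; both barriers are in electronic energy in the gas phase.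

Where does the step lead? The path ends with a reaction energy of -95.4 kcal/mol at ωB97M-V/def2-TZVP//B3LYP-D3(BJ)/def2-SVP in the gas phase, in electronic energy, between the minima at the two ends of the path. The same path carries a reaction energy of -91.1 kcal/mol at B3LYP-D3(BJ)/def2-SVP in the gas phase, in electronic energy, between the minima at the two ends of the path.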